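What is actually on the page? In `Br[C:7]#[N+:9][O-:6]` the carbon C7 carries a bromine atom and is bound to N9, and N9 carries the oxygen O6, with a formal plus charge on nitrogen and a formal minus charge on oxygen. In `C[C:2](c1ccc(F)cc1)=[CH2:3]` the double bond C2-C3 has two different ends: C2 bears a methyl group and a para-fluorophenyl ring, and C3 is a methylene end with two hydrogens. C7 and O6 are the reacting ends of one molecule, C2 and C3 those of the other, and they can pair in two ways.

Which bonds does each pairing make? One way reads `Br[C:7]#[N+:9][O-:6].C[C:2](c1ccc(F)cc1)=[CH2:3]>>C[C@@:2]1(c2ccc(F)cc2)[C:7](Br)=[N:9][O:6][CH2:3]1`: C7-C2 forms and O6-C3 forms, and C2, the substituted carbon, ends up bound to carbon. This is the substituted carbon at carbon path. The other way reads `Br[C:7]#[N+:9][O-:6].C[C:2](c1ccc(F)cc1)=[CH2:3]>>C[C@@:2]1(c2ccc(F)cc2)[O:6][N:9]=[C:7](Br)[CH2:3]1`: C7-C3 forms and O6-C2 forms, and C2 ends up bound to oxygen. This is the substituted carbon at oxygen path. Each product has a ring of five atoms, with the bromine still on C7, and in each C2-C3 drops to a single bond and C7-N9 drops from a triple to a double bond.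

Which pairing should come at the smaller cost? From the structures alone, the forecaster expected that the substituted carbon at oxygen path would have the lower barrier. It reasoned that joining the bromine-bearing C7 to the substituted C2 would cost much more than joining it to the methylene C3. It argued that the small oxygen end would tolerate the substituted carbon far better. The forecaster reasoned that C3 would be the more nucleophilic end of the alkene and that C2 could stabilise positive character. It judged that C7 would be the electrophilic end of the other molecule and O6 the nucleophilic one. It thought that both arguments would pair C7 with C3 and O6 with C2. The forecaster guessed a size for the gap between the two barriers.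

The level is ωB97M-V/def2-TZVP//B3LYP-D3(BJ)/def2-SVP in the gas phase, the energies are given in electronic energy and a barrier is counted from the separated molecules, unless something else is named. The blind forecast that the substituted carbon at oxygen path would have the lower barrier holds: the barrier in electronic energy above the separated molecules at ωB97M-V/def2-TZVP//B3LYP-D3(BJ)/def2-SVP in the gas phase on the substituted carbon at oxygen path, 9.0 kcal/mol, is lower than that on the substituted carbon at carbon path, 11.0 kcal/mol. On the size of the separation, the blind forecast of 3.5 kcal/mol for the gap by which the substituted carbon at oxygen path would lie below the other, both barriers taken in electronic energy above the separated molecules at ωB97M-V/def2-TZVP//B3LYP-D3(BJ)/def2-SVP in the gas phase, came out 1.5 kcal/mol too large, which counts as a hit. In the calculation, the substituted carbon at oxygen path is favoured over the substituted carbon at carbon path, of the paths computed, and the barrier in electronic energy above the separated molecules at ωB97M-V/def2-TZVP//B3LYP-D3(BJ)/def2-SVP in the gas phase of the substituted carbon at oxygen path lies 2.0 kcal/mol below that of the substituted carbon at carbon path.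

What do the two transition states look like behind these barriers? In each the reacting atoms form a ring of five atoms. How far have the new bonds come there, and by what measure? Bond orders are Wiberg bond orders in the IAO basis, at B3LYP-D3(BJ)/def2-SVP. One path at a time, then. C7-C2 has made 26% of its change in bond order at the transition state of the substituted carbon at carbon path, and O6-C3 has made 25% of its change in bond order. Turning to the other path, C7-C3 has made 26% of its change in bond order at the transition state of the substituted carbon at oxygen path, and O6-C2 has made 14% of its change in bond order.

What of each pair as a whole? The mean share of their change in bond order that the two forming bonds have made at the transition state of the substituted carbon at oxygen path, 20%, is smaller than that at the transition state of the substituted carbon at carbon path, 26%. Where do these structures stand along their paths? The transition state is early in both paths. How evenly are the two new bonds being made? The synchronicity at the transition state of the substituted carbon at oxygen path, 0.72, is smaller than that at the transition state of the substituted carbon at carbon path, 0.98.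

And what of the end of each path? Here the computed result is that the reaction energy in electronic energy between the separate, relaxed molecules of the two sides at ωB97M-V/def2-TZVP//B3LYP-D3(BJ)/def2-SVP in the gas phase on the substituted carbon at oxygen path, -59.2 kcal/mol, is lower than that on the substituted carbon at carbon path, -55.1 kcal/mol. A sceptic still asks how much hangs on the energy method. A last check comes from the geometry's own level, where the barrier in electronic energy above the separated molecules at B3LYP-D3(BJ)/def2-SVP in the gas phase on the substituted carbon at oxygen path, 3.4 kcal/mol, is lower than that on the substituted carbon at carbon path, 6.0 kcal/mol.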